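`C/[CH:4]=[C:3](/O)[C:2](=[O:8])[NH:1]O`

Read along its chain, the reactant is an enol and a hydroxamic acid in one molecule. N1 bears a hydrogen and a hydroxyl group and is bonded to the carbonyl carbon C2, whose oxygen is O8. C3 bears the enol hydroxyl group and is joined to C2 by a single bond and to C4 by a double bond. C4, at the other end of that double bond, bears a methyl group and a hydrogen. The reaction as drawn is `C/[CH:4]=[C:3](/O)[C:2](=[O:8])[NH:1]O>>C[CH:4]([C:3](O)=[C:2]=[O:8])[NH:1]O`. Steps of two public data sets, computed anew, with the same pattern of forming, breaking and order-changing bonds between the same elements make up its class.

N1 is the atom that changes its carbon partner in this step. N1-C2 breaks and N1-C4 forms: the nitrogen, with its hydrogen and its hydroxyl group, passes from the carbonyl carbon to the other end of the enol double bond, two carbons along the chain. No hydrogen changes its place, and the hydroxyl groups and the methyl group stay on the atoms that bear them in the reactant. C3-C4 drops to a single bond and C2-C3 rises to a double bond. C2-O8 is drawn as a double bond on both sides. Neither drawn structure holds a ring. At the saddle point, N1, C2, C3 and C4 form a four-membered ring, and C2-O8 lies outside that ring. The product is a ketene: C2 now has two neighbours, C3 and O8, each joined to it by a double bond, and C4 is a saturated carbon bearing the methyl group, a hydrogen and N1.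

Gas phase, electronic energies, barriers from the minimum at the reactant end of the path; the geometries come from B3LYP-D3(BJ)/def2-SVP. The barrier of this step: 60.8 kcal/mol at M06-2X/def2-TZVP; 59.5 kcal/mol at ωB97M-V/def2-TZVP; the move, -1.3 kcal/mol. Its class, 181 steps computed alike, has a median of -1.5 kcal/mol for that change, with eight of ten from -2.2 kcal/mol to -0.9 kcal/mol: this step lies inside that span. In eight of ten or more of these steps the class's median, added to the barrier at M06-2X/def2-TZVP, gave the barrier at ωB97M-V/def2-TZVP to within 0.7 kcal/mol: on a next step of the class computed alike allow for that much. For this step the sum is 59.3 kcal/mol and the barrier at ωB97M-V/def2-TZVP 59.5 kcal/mol: 0.2 kcal/mol apart, within the allowance; taken as it is, the barrier at M06-2X/def2-TZVP misses that at ωB97M-V/def2-TZVP by 1.3 kcal/mol; this step is itself among the 181 steps counted.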